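Which bonds change, and between which labelled atoms, in the step `C[C:4]1=[C:3](OC(F)(F)F)[C:1](=[O:9])[C:10](=[O:6])[O:5]1>>C[C:4]([C:3](OC(F)(F)F)=[C:1]=[O:9])=[O:5].[C-:10]#[O+:6]`? The step drawn here, read from left to right, is a loss of carbon monoxide from a furan-2,3-dione to an alpha-oxoketene. The bonds to break are O5-C10 and C10-C1, and the drawing makes none between new partners. The reactant is a five-membered ring of O5, C4, C3, C1 and C10. C4 carries a methyl group and is double-bonded to C3. C3 carries a trifluoromethoxy group through its oxygen. C1 is a ketone carbon with O9 on it, and C10 is a carbonyl carbon with O6 on it, bonded to the ring oxygen O5. Breaking the two bonds opens the ring and takes out C10 with O6 as carbon monoxide, the second product, in which C10-O6 rises to a triple bond. In the open chain of the ketene product, O5-C4 rises to a double bond, and C4 becomes a ketone carbon with the methyl group on it. C3-C4 drops to a single bond. C1-C3 rises to a double bond, and C1, bonded to C3 and O9 alone, is the ketene carbon. A barrier is counted from the reactant at its lowest located minimum; every structure stays as optimised in the gas phase; a solvent model changes the energy alone; the barriers told here are electronic energies, all at B3LYP-D3(BJ)/def2-SVP. This step has a barrier of 29.9 kcal/mol in the gas phase and one of 33.8 kcal/mol in a conductor-like polarizable continuum model of acetonitrile, and the shift is +3.9 kcal/mol. Among the steps counted for the class, 368 in all, the shift of the barrier has +3.1 kcal/mol as its median and +1.8 kcal/mol to +3.7 kcal/mol as the span of eight in ten; this step, itself counted, lies above that span. When a further step of the class is taken up, add 3.1 kcal/mol to its barrier in the gas phase to estimate the one in the conductor-like model of acetonitrile; the margin that goes with the estimate is 1.3 kcal/mol, the farthest that the span runs from its median; the margin tells how well the one medium's barrier can stand in for the other's, nothing on the continuum model's accuracy. This step's barrier by the rule is 29.9 kcal/mol plus 3.1 kcal/mol, which is 33.0 kcal/mol, while the conductor-like model of acetonitrile gives 33.8 kcal/mol, a distance of 0.8 kcal/mol, inside the margin; the barrier in the gas phase, left as it is, lies 3.9 kcal/mol from the value computed in the conductor-like model of acetonitrile; the margin goes by the span's longer side, so a step past the end that lies nearer the median may still be inside it.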